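`CC[S@@:4]([CH2:1][CH:3]=[CH2:2])=[O:7]`

The bond to be made is C2-O7 and the bond to be broken is C1-S4 in the reaction `CC[S@@:4]([CH2:1][CH:3]=[CH2:2])=[O:7]>>CC[S:4][O:7][CH2:2][CH:3]=[CH2:1]`. As drawn, from left to right, this step is a [2,3]-sigmatropic rearrangement of an allylic sulfoxide or selenoxide (the Mislow-Evans type). The reactant is a single neutral molecule, a sulfoxide whose sulfur, S4, is drawn as a stereocentre. S4 carries an ethyl group, the terminal oxygen O7 through a double bond, and an allyl group through its methylene carbon C1. From C1 the allyl chain runs to the methine carbon C3, which is joined by a double bond to the terminal methylene carbon C2. As drawn, O7 and C2 stand at the two ends of a chain of five atoms: O7, S4, C1, C3 and C2. These are the reacting atoms, and at the saddle point they form a ring of five atoms. The ethyl group lies outside this set, and its bond to S4 appears unchanged on both sides of the reaction. Three further bonds change order as drawn: C2-C3 drops to a single bond, C3-C1 rises to a double bond, and S4-O7 drops to a single bond. The product, an isomer of the reactant, is a sulfenate ester. Its new bond joins O7 to C2, so that O7 bears S4 and C2, while S4 bears the ethyl group and O7 and has lost C1. C1 is now the terminal methylene carbon of the allyl group, and S4 is drawn with no stereocentre. Electronic energies in the gas phase, barriers from the reactant at its lowest located minimum; both levels on geometries from B3LYP-D3(BJ)/def2-SVP. From M06-2X/def2-TZVP to ωB97M-V/def2-TZVP this step's barrier goes from 25.8 kcal/mol to 26.6 kcal/mol: by +0.8 kcal/mol. The class's own record, 99 steps computed alike: a median move of +0.4 kcal/mol, eight of ten from -0.2 kcal/mol to +1.0 kcal/mol: this step lies inside that span. A small median move, +0.4 kcal/mol: what counts on a next step of this class computed alike is the allowance, 0.6 kcal/mol around the barrier at M06-2X/def2-TZVP with the median added: it held in eight of ten or more of these steps. On this step itself 25.8 kcal/mol with the median added gives 26.2 kcal/mol, 0.4 kcal/mol from the 26.6 kcal/mol at ωB97M-V/def2-TZVP: within that allowance; with nothing added the two barriers lie 0.8 kcal/mol apart; this step is one of the 99 steps counted.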